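A: Start from the drawing, `c1coc([C:2](=[CH2:4])/[CH:9]=[CH:7]\[CH3:8])n1`. C2 carries the oxazole ring and the methylene end C4. Next to C2 comes C9, then C7, and C7 bears the methyl carbon C8 with H8 on it.

B: And the product?

A: `c1coc(/[C:2]([CH3:4])=[CH:9]/[CH:7]=[CH2:8])n1`. H8-C8 breaks and H8-C4 forms. C2-C4 drops to a single bond, and C9-C2 rises to a double bond. C7-C9 drops to a single bond, and C8-C7 rises to a double bond. One hydrogen travels from one end of the carbon chain to the other, and the oxazole ring stays as drawn.

B: How high is the saddle point of this shift? And is there one number for it, or several?

A: A convention comes before any number: unless something else is named, an energy here is an electronic energy at ωB97M-V/def2-TZVP on geometries from B3LYP-D3(BJ)/def2-SVP in the gas phase, and a barrier is counted from the reactant at its lowest located minimum. In the calculation the hydrogen shift has a 35.4 kcal/mol barrier in electronic energy above the reactant at its lowest located minimum at ωB97M-V/def2-TZVP//B3LYP-D3(BJ)/def2-SVP in the gas phase.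

B: That is the bare electronic energy. What does zero-point energy do to it?

A: With it the same saddle point shows a 32.9 kcal/mol barrier in electronic energy with zero-point energy above the reactant at its lowest located minimum at ωB97M-V/def2-TZVP//B3LYP-D3(BJ)/def2-SVP in the gas phase.

B: And the thermal terms?

A: Next in line stands a 32.1 kcal/mol barrier in enthalpy above the reactant at its lowest located minimum at ωB97M-V/def2-TZVP//B3LYP-D3(BJ)/def2-SVP in the gas phase. As for the size of that correction, going from electronic energy to enthalpy at B3LYP-D3(BJ)/def2-SVP in the gas phase lowers the barrier, counted from the reactant at its lowest located minimum, by 3.3 kcal/mol.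

B: Then the free energy.

A: The optimised structures and their frequencies lead to a 34.0 kcal/mol barrier in free energy (harmonic, 1 atm) above the reactant at its lowest located minimum at ωB97M-V/def2-TZVP//B3LYP-D3(BJ)/def2-SVP in the gas phase.

B: How are the low modes handled, and what does another handling give?

A: The other treatment yields a 33.6 kcal/mol barrier in free energy (low modes after Grimme, 1 atm) above the reactant at its lowest located minimum at ωB97M-V/def2-TZVP//B3LYP-D3(BJ)/def2-SVP in the gas phase.

B: What about the standard state?

A: The standard state of a free energy for dissolved species is a fixed reference concentration of every species, in place of the fixed reference pressure used for a gas. Changing it here leaves us with a 34.0 kcal/mol barrier in free energy (harmonic, 1 M) above the reactant at its lowest located minimum at ωB97M-V/def2-TZVP//B3LYP-D3(BJ)/def2-SVP in the gas phase.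

B: Now keep the kind of energy and change the level. What does each one give on the same geometries?

A: Side by side, with the saddle point and the minima on both sides kept as optimised at B3LYP-D3(BJ)/def2-SVP, the barrier in electronic energy above the reactant at its lowest located minimum in the gas phase comes to 30.7 kcal/mol at B3LYP-D3(BJ)/def2-SVP, 32.2 kcal/mol at B3LYP-D3(BJ)/6-31G(d), 34.6 kcal/mol at M06-2X/6-311+G(d,p), 33.6 kcal/mol at ωB97X-D/def2-SVP and 35.4 kcal/mol at ωB97M-V/def2-TZVP.

B: And each shift against the geometry's own level?

A: For the basis set change, set against B3LYP-D3(BJ)/def2-SVP, B3LYP-D3(BJ)/6-31G(d)//B3LYP-D3(BJ)/def2-SVP raises the barrier, counted from the reactant at its lowest located minimum, by 1.5 kcal/mol, both in electronic energy in the gas phase. For the second functional, set against B3LYP-D3(BJ)/def2-SVP, M06-2X/6-311+G(d,p)//B3LYP-D3(BJ)/def2-SVP raises the barrier, counted from the reactant at its lowest located minimum, by 3.9 kcal/mol, both in electronic energy in the gas phase. For the third, set against B3LYP-D3(BJ)/def2-SVP, ωB97X-D/def2-SVP//B3LYP-D3(BJ)/def2-SVP raises the barrier, counted from the reactant at its lowest located minimum, by 2.9 kcal/mol, both in electronic energy in the gas phase.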